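Two small rings sharing one bond: the forecaster thought at once that this shared bond would be ready to go. I want to follow that thought and then check it item by item.

I start with the drawing. The reactant is `CC1[CH:6]2[N:3]=[C:4](N)[CH:8]12`. A three-membered ring carries the methyl-bearing carbon. It is fused to a four-membered ring, and the fusion bond is C6-C8. The four-membered ring holds N3 and C4, drawn with a double bond between them, and C4 carries the amino group. The product is `CC1[CH:6]=[N:3][C:4](N)=[CH:8]1`. I compare the two drawings. C6-C8 breaks. That leaves one ring of five atoms. C4-C8 rises to a double bond. C4-N3 drops to a single bond. C6-N3 rises to a double bond. The methyl-bearing carbon keeps all its neighbours. One bond is lost and three change their order, all in the same step.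

Now the forecaster's reasoning. The forecaster argued that opening both small rings at once would release a great deal of energy. It reasoned that the two new double bonds would sit next to each other in the product and would add to that release. From such a driving force the forecaster concluded that the transition state should come early, with the breaking bond stretched only part of the way. The forecaster thought the amino group on C4 would feed electrons toward the carbon that becomes doubly bonded to C8. It reasoned, mistakenly, that any density piling up on C8 could be spread over N3, C4 and the amino group; of these, only N3 can take it by resonance. N3 was expected to take up density from C6 as well. The forecaster concluded that the barrier should lie below that of a plain three-membered ring opening.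

I take the geometry before anything else. The question is how far the fusion bond has stretched. The calculation gives C6-C8 at 1.53 Å at the reactant end of the path and then C6-C8 at 1.99 Å at the transition state. On that length: the forecast of 2.02 Å for C6-C8 came out 0.03 Å too long, which counts as a hit.

Next I ask what is left of the bonds at that point. A convention is needed here: the bond orders are of Wiberg's kind, in the IAO basis and the charges are IAO charges, at B3LYP-D3(BJ)/def2-SVP. The calculation gives a bond order of 0.32 for C6-C8 at the transition state. Around the ring it gives a bond order of 1.24 for C4-C8, a bond order of 1.20 for C4-N3 and a bond order of 1.26 for C6-N3. I also look at the two carbons that part. The calculation puts C8 with a charge of -0.22 e at the reactant end of the path and C8 with a charge of -0.40 e at the transition state. For its partner it puts C6 with a charge of 0.00 e at the reactant end of the path and C6 with a charge of 0.21 e at the transition state. As for the course of the path, the path runs in one stage.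

How far along is the breaking bond, then? By the calculation, C6-C8 has covered 73% of the way to its product bond order at the transition state. On the position of the transition state: the blind forecast that the transition state would be early does not hold: the transition state is late.

Now the energies. I fix the convention once: the level is ωB97M-V/def2-TZVP//B3LYP-D3(BJ)/def2-SVP in the gas phase and the energies are given in electronic energy, unless something else is named; a barrier is counted from the minimum at the reactant end of the path. I take the end point of the path. The calculation gives a reaction energy in electronic energy between the minima at the two ends of the path at ωB97M-V/def2-TZVP//B3LYP-D3(BJ)/def2-SVP in the gas phase that comes to -35.5 kcal/mol. Then the climb, and I look at other functionals on the same geometries. One calculation gives a 24.4 kcal/mol barrier in electronic energy above the minimum at the reactant end of the path at B3LYP-D3(BJ)/def2-SVP in the gas phase. Another gives a 27.8 kcal/mol barrier in electronic energy above the minimum at the reactant end of the path at M06-2X/def2-TZVP//B3LYP-D3(BJ)/def2-SVP in the gas phase. The one I judge by gives a 26.2 kcal/mol barrier in electronic energy above the minimum at the reactant end of the path at ωB97M-V/def2-TZVP//B3LYP-D3(BJ)/def2-SVP in the gas phase. On the barrier: the blind forecast of 21.0 kcal/mol for the barrier in electronic energy above the minimum at the reactant end of the path at ωB97M-V/def2-TZVP//B3LYP-D3(BJ)/def2-SVP in the gas phase came out 5.2 kcal/mol too low.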